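Look at the groups around the reacting atoms in this reaction: `CCC(=O)[C:2]1=[CH:5][CH:7]=[CH:1][C@:6]1(C)[CH:9]=O>>CCC(=O)[C:2]1=[C:6](C)[C@@H:1]([CH:9]=O)[CH:7]=[CH:5]1`. On the left, C6 is the one saturated ring carbon, and it carries a methyl group and a formyl group, whose carbon is C9. C2, next to C6 on one side, carries a propanoyl group, with its ketone carbonyl joined straight to the ring. C1, next to C6 on the other side, carries a single hydrogen. As drawn, from left to right, this step is a [1,5]-sigmatropic shift of an acyl group around a cyclopentadiene ring.

What do you have in the reactant? A five-membered carbon ring, running C2, C5, C7, C1, C6, with double bonds at C5-C2 and C1-C7. C5, C7 and C1 each bear one hydrogen, and C6 is a stereocentre.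

Which group changes its place? The formyl group does, and C9 keeps its oxygen and its hydrogen throughout. C9-C6 breaks, and a new bond, C9-C1, forms. How far along the ring does the group go? One position, from C6 to its neighbour C1.

And what happens to the double bonds of the ring? C6-C2 rises to a double bond and C7-C5 rises to a double bond. C1-C7 drops to a single bond and C5-C2 drops to a single bond.

The product, `CCC(=O)[C:2]1=[C:6](C)[C@@H:1]([CH:9]=O)[CH:7]=[CH:5]1`, is again a cyclopentadiene, now with C1 as its saturated carbon and stereocentre, bearing the formyl group and a hydrogen. C6 keeps its methyl group and now stands in a double bond to C2, which still bears the propanoyl group.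

Gas phase, electronic energies, barriers from the reactant at its lowest located minimum; the geometries come from B3LYP-D3(BJ)/def2-SVP. From B3LYP-D3(BJ)/def2-SVP to ωB97M-V/def2-TZVP this step's barrier goes from 14.7 kcal/mol to 15.3 kcal/mol: by +0.6 kcal/mol. The class's own record, 136 steps computed alike: a median move of +2.2 kcal/mol, eight of ten from 0.0 kcal/mol to +3.3 kcal/mol: this step lies inside that span. A next step of this class computed alike: its barrier at B3LYP-D3(BJ)/def2-SVP plus the class's median, give or take 2.2 kcal/mol, is what to expect at ωB97M-V/def2-TZVP: it held in eight of ten or more of these steps. For this step too the sum came within the allowance: 16.9 kcal/mol, 1.6 kcal/mol from its barrier at ωB97M-V/def2-TZVP; taken as it is, the barrier at B3LYP-D3(BJ)/def2-SVP misses that at ωB97M-V/def2-TZVP by 0.6 kcal/mol; this step is one of the 136 steps counted.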